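What sits next to the reacting atoms, as drawn in `C/[C:8]([CH3:2])=[C:7](\c1ncco1)[CH:3]=[O:5]>>C[C:8](=[CH2:2])/[C:7](c1ncco1)=[CH:3]\[OH:5]`? C8 carries two methyl groups, and one of them is C2, which holds H2. C7 is double-bonded to C8 and carries an oxazole ring and the aldehyde carbon C3. C3 is double-bonded to O5.

What has to change? H2-C2 breaks and H2-O5 forms. C2-C8 rises to a double bond, C8-C7 drops to a single bond, C7-C3 rises to a double bond and C3-O5 drops to a single bond.

As drawn, from left to right, this step is a [1,5] sigmatropic shift of hydrogen from a methyl group, cis to the carbonyl group, to the oxygen of an enone or enal, giving a dienol.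

What should that cost? The forecaster judged H2-C2 to be an ordinary bond that its allylic position would weaken only mildly. It reasoned that H2-C2 would have to break while the oxygen lone pair was still only partly engaged. The forecaster expected the oxazole ring and the second methyl group to change that picture only slightly.

And what should the product cost? The forecaster reasoned that the product would trade the carbonyl double bond and a tetrasubstituted alkene for a terminal methylene, an enol double bond and a hydroxyl group. It thought an enol would normally lie uphill of its aldehyde. It expected the conjugation of the dienol with the oxazole ring to recover part of that loss. It concluded that the step would be endothermic.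

A barrier needs its terms stated: unless something else is named, an energy here is an electronic energy at ωB97M-V/def2-TZVP on geometries from B3LYP-D3(BJ)/def2-SVP in the gas phase, and a barrier is counted from the reactant at its lowest located minimum. How high is the climb? The calculation gives a 26.4 kcal/mol barrier in electronic energy above the reactant at its lowest located minimum at ωB97M-V/def2-TZVP//B3LYP-D3(BJ)/def2-SVP in the gas phase. The blind forecast of 37.0 kcal/mol for the barrier in electronic energy above the reactant at its lowest located minimum at ωB97M-V/def2-TZVP//B3LYP-D3(BJ)/def2-SVP in the gas phase was 10.6 kcal/mol too high.

What if the count starts somewhere else? The calculation also offers a 26.4 kcal/mol barrier in electronic energy above the minimum at the reactant end of the path at ωB97M-V/def2-TZVP//B3LYP-D3(BJ)/def2-SVP in the gas phase.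

And how much hangs on the method? The barrier in electronic energy above the reactant at its lowest located minimum in the gas phase, always with the saddle point and the minima on both sides as optimised at B3LYP-D3(BJ)/def2-SVP, comes to 23.8 kcal/mol at B3LYP-D3(BJ)/def2-SVP, 26.7 kcal/mol at ωB97X-D/6-311+G(d,p), 25.7 kcal/mol at ωB97X-D/def2-SVP and 26.4 kcal/mol at ωB97M-V/def2-TZVP. Are the gaps between those figures worth a look one at a time? In electronic energy in the gas phase, the change from B3LYP-D3(BJ)/def2-SVP to ωB97X-D/def2-SVP//B3LYP-D3(BJ)/def2-SVP raises the barrier, counted from the reactant at its lowest located minimum, by 1.9 kcal/mol. Next, in electronic energy in the gas phase, the change from B3LYP-D3(BJ)/def2-SVP to ωB97X-D/6-311+G(d,p)//B3LYP-D3(BJ)/def2-SVP raises the barrier, counted from the reactant at its lowest located minimum, by 2.9 kcal/mol.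

Where does the step lead? Its two sides show a reaction energy of 5.1 kcal/mol in electronic energy between the separate, relaxed molecules of the two sides at ωB97M-V/def2-TZVP//B3LYP-D3(BJ)/def2-SVP in the gas phase. The path itself shows a reaction energy of 5.1 kcal/mol in electronic energy between the minima at the two ends of the path at ωB97M-V/def2-TZVP//B3LYP-D3(BJ)/def2-SVP in the gas phase. Beside these stands a reaction energy of 6.9 kcal/mol in electronic energy between the minima at the two ends of the path at B3LYP-D3(BJ)/def2-SVP in the gas phase. The blind forecast of 10.0 kcal/mol for the reaction energy in electronic energy between the separate, relaxed molecules of the two sides at ωB97M-V/def2-TZVP//B3LYP-D3(BJ)/def2-SVP in the gas phase was 4.9 kcal/mol too high.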